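I start from what is drawn: `CCC[C:5]1=[CH:7][CH2:6][CH:8]=[C:2](C)[CH2:10]1>>CCC[c:5]1[cH:7][cH:6][cH:8][c:2](C)[cH:10]1.[H][H]`.

The forecaster thought that two hydrogens would leave the ring as one molecule in one concerted move. It reasoned that six electrons would run in a cycle as the ring became an arene.

I pause and read the ring for myself. It has six carbons. C5 and C7 share a double bond. C8 and C2 share the other one. C6 sits between C7 and C8. C10 sits between C5 and C2. C6 and C10 stand across the ring from each other. C6 carries H6 and C10 carries H10. The propyl group hangs on C5 and the methyl group hangs on C2. Neither group stands on a carbon that gives up a hydrogen. Three bonds are marked for change: H6-H10 forms, H6-C6 breaks and C10-H10 breaks. That much I can commit to.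

The step drawn here, read from left to right, is a loss of dihydrogen from a cyclohexa-1,4-diene to an arene.

Back to the forecast, and to the cost of the step. The forecaster reasoned that two strong carbon-hydrogen bonds would have to be largely broken before the new bond and the arene paid anything back. It judged that the propyl and methyl groups would shift the barrier only slightly. The forecaster concluded that the barrier would be close to that of the bare parent ring.

Now the geometry at the saddle point. The forecaster expected H6-C6 and C10-H10 to stretch roughly alike. It reasoned that the light hydrogens would travel the most, and that H6-H10 would be fairly short. The forecaster concluded that the transition state would stand midway between the two ends.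

I write those guesses down and leave them alone. I turn to the calculation now.

What follows is electronic energy at ωB97M-V/def2-TZVP on geometries from B3LYP-D3(BJ)/def2-SVP in the gas phase wherever nothing else is named, with each barrier counted from the reactant at its lowest located minimum. The saddle point carries a single imaginary frequency of 1440i cm-1. The path has a single stage.

How high is the climb? On the geometries optimised at B3LYP-D3(BJ)/def2-SVP, the saddle point's and those of the minima on both sides, the barrier in electronic energy above the reactant at its lowest located minimum in the gas phase comes to 46.5 kcal/mol at B3LYP-D3(BJ)/def2-SVP, 51.5 kcal/mol at B3LYP/6-31G(d), 47.0 kcal/mol at B3LYP-D3(BJ)/def2-TZVP, 51.9 kcal/mol at ωB97X-D/6-311+G(d,p) and 50.3 kcal/mol at ωB97M-V/def2-TZVP. The blind forecast of 44.0 kcal/mol for the barrier in electronic energy above the reactant at its lowest located minimum at ωB97M-V/def2-TZVP//B3LYP-D3(BJ)/def2-SVP in the gas phase was 6.3 kcal/mol too low.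

Where does the step end? Next comes a reaction energy in electronic energy between the separate, relaxed molecules of the two sides at ωB97M-V/def2-TZVP//B3LYP-D3(BJ)/def2-SVP in the gas phase that comes to 2.7 kcal/mol.

Does a surrounding medium move the climb? Going from the gas phase to the SMD (solvation model based on density) continuum model of acetonitrile at B3LYP-D3(BJ)/def2-SVP, in electronic energy, moves the barrier, counted from the reactant at its lowest located minimum, by 0.2 kcal/mol, which counts as about the same. Going from the gas phase to the SMD (solvation model based on density) continuum model of toluene at B3LYP-D3(BJ)/def2-SVP, in electronic energy, moves the barrier, counted from the reactant at its lowest located minimum, by 0.1 kcal/mol, which counts as about the same.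

That settles the energies. I take the bonds one at a time, and I begin at the start of the path. The reactant has H6-C6 at 1.11 Å at the reactant end of the path and C10-H10 at 1.11 Å.

Now the saddle point, and the new bond. The optimised structure has H6-H10 at 1.03 Å at the transition state. The forecast of 1.05 Å for H6-H10 was 0.02 Å too long, which counts as a hit. Dihydrogen itself comes with H6-H10 at 0.76 Å at the product end of the path.

The carbon side comes next. The saddle point holds C10-H10 at 1.50 Å at the transition state. On C10-H10, the forecast of 1.45 Å for C10-H10 was 0.05 Å too short, which counts as a hit. H6-C6 at the transition state, 1.51 Å, and C10-H10, 1.50 Å, are about the same.

Then the motion across the saddle. H6-H10 makes up 47% of the stretching of the three forming and breaking bonds in the imaginary mode. H6-C6 makes up 25% of the stretching of the three forming and breaking bonds in the imaginary mode, and C10-H10 makes up 27% of the stretching of the three forming and breaking bonds in the imaginary mode.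

The lengths are settled. I move on to a second measure of each bond.

Bond orders are Wiberg bond orders in the IAO basis and charges are IAO charges, at B3LYP-D3(BJ)/def2-SVP. The three reacting bonds stand at H6-H10 with a bond order of 0.43 at the transition state, H6-C6 with a bond order of 0.45 and C10-H10 with a bond order of 0.46.

I look at the ring now, one carbon at a time. Around C6 the ring has C6-C7 with a bond order of 1.19 and C6-C8 with a bond order of 1.19. Around C10 it has C5-C10 with a bond order of 1.17 and C10-C2 with a bond order of 1.17. The two drawn double bonds stand at C7-C5 with a bond order of 1.66 and C2-C8 with a bond order of 1.66.

I also want the atoms that lose their partners. I pair each atom with itself. On the one side I note H6 with a charge of 0.13 e at the reactant end of the path and H6 with a charge of 0.03 e at the transition state. On the other side I note H10 with a charge of 0.12 e at the reactant end of the path and H10 with a charge of 0.03 e at the transition state. The carbons come next, with C6 with a charge of -0.24 e at the reactant end of the path and C6 with a charge of -0.15 e at the transition state. Across the ring stand C10 with a charge of -0.25 e at the reactant end of the path and C10 with a charge of -0.17 e at the transition state.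

One question remains: how far has each bond come? H6-H10 has made 43% of its change in bond order. H6-C6 has made 51% of its change in bond order, and C10-H10 has made 50% of its change in bond order. At the transition state, H6-C6 and C10-H10 are about equally far along. Along the path H6-C6 and C10-H10 change together. On average the three forming and breaking bonds stand at 48% of their change in bond order at the transition state.

Concerning the place of the saddle point on the path, the blind forecast that the transition state would be central holds: the transition state is central.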